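In the reaction `CN(C)[C:5](=[CH2:2])[O:4][CH2:3]/[CH:6]=[CH:7]/F>>CN(C)[C:5]([CH2:2][C@@H:7](F)[CH:6]=[CH2:3])=[O:4]`, a dimethylamino group and O4 sit on C5, which also carries the methylene end C2 through a double bond, and a fluorine and a hydrogen sit on C7, the alkene carbon next to C6. The step drawn here, read from left to right, is a Claisen-type [3,3]-sigmatropic rearrangement of an allyl vinyl or allyl aryl ether, sulfide or amine.

The reactant `[CH2:2]=[C:5]([O:4][CH2:3]/[CH:6]=[CH:7]/F)N(C)C` is an ether: O4 links C5 of the vinyl unit to C3, the methylene carbon of a fluorinated allyl unit made up of C3, C6 and C7. The C6-C7 double bond is drawn trans, and C3 carries two hydrogens. In this step C2-C7 forms and O4-C3 breaks. C5-O4 rises to a double bond, and C3-C6 rises to a double bond. C2-C5 drops to a single bond, and C6-C7 drops to a single bond. The product `[CH2:3]=[CH:6][C@H:7](F)[CH2:2][C:5](=[O:4])N(C)C` has C5 as the carbonyl carbon of a dimethylamide group and C2 as a methylene carbon between C5 and C7. C7 is a stereocentre, drawn with one defined configuration, and bears the fluorine, a hydrogen, C2 and C6, while C3 is the methylene end of a terminal alkene.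

Every structure stays as optimised in the gas phase; a solvent model changes the energy alone; every barrier is taken from the reactant at its lowest located minimum; all barriers rest on electronic energies from B3LYP-D3(BJ)/def2-SVP. This step's numbers are for its boat transition state. This step's barrier is 20.9 kcal/mol in the gas phase and 20.5 kcal/mol in a conductor-like polarizable continuum model of toluene: a change of -0.4 kcal/mol. With 2,229 steps of this class counted, the shift of the barrier has -0.6 kcal/mol as its median and -1.1 kcal/mol to -0.1 kcal/mol as the span of eight in ten; this step belongs to those counted and lies within that span. As for a further step of this class, its barrier in the gas phase less 0.6 kcal/mol stands for the one in the conductor-like model of toluene, in most cases within 0.5 kcal/mol, the farthest that the span runs from its median; that margin is on the change of medium alone; more than half of the median shift is margin here (0.5 kcal/mol of 0.6 kcal/mol): the direction carries to a further step, the size much less so. With this step's own numbers the rule reads 20.9 kcal/mol less 0.6 kcal/mol, or 20.3 kcal/mol; the barrier computed in the conductor-like model of toluene is 20.5 kcal/mol, a distance of 0.2 kcal/mol, inside the margin; with nothing taken off the gap would be 0.4 kcal/mol.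

How often such an estimate holds was counted on some computed cases of the class; for further cases it may hold less often.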